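I begin with the bonds in `C[CH:3]=[O:1].C[C@H:2](O)[C:9](N)=O>>C[C@H:3]([O:1][C:9](N)=O)[C@H:2](C)O`. C2-C3 has to form. C9-O1 has to form. C2-C9 has to break. C3-O1 drops to a single bond. That makes two bonds formed, one broken, and one left with a changed order.

Now the atoms, one by one. In `C[CH:3]=[O:1]`, C3 carries a methyl group and a hydrogen, and O1 is doubly bound to C3. In `C[C@H:2](O)[C:9](N)=O`, C2 carries a methyl group, a hydroxyl group, a hydrogen and C9. C9 carries a nitrogen and a doubly bound oxygen of its own. Those two atoms bear no label, so they stay off my list.

Then the other side. In `C[C@H:2](O)[C@H:3](C)[O:1][C:9](N)=O`, C2 is bonded to C3. O1 is bonded to both C3 and C9. The hydroxyl group is still on C2. C9 still has its nitrogen and its doubly bound oxygen. So C9 has changed partner: it was bonded to C2, and now it is bonded to O1. I count the atoms in play: C2, C3, O1 and C9. At the transition state the reacting atoms form a ring of four atoms.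

I need a scale for heights and bonds. What follows is electronic energy at B3LYP-D3(BJ)/def2-SVP in the gas phase wherever nothing else is named, with each barrier counted from the complex of the two partners. For the bonds, by bond order is meant the Wiberg bond order in the IAO basis. Along the path the bonds change in one stage.

I look at C2-C3, C9-O1 and C2-C9. 51% into the stretch of the path in which the bonds change, the electronic energy at B3LYP-D3(BJ)/def2-SVP in the gas phase stands at 94.2 kcal/mol above the complex of the two partners; C2-C3 is 2.22 Å long (bond order 0.33), C9-O1 is 1.86 Å long (0.32), C2-C9 is 2.16 Å long (0.32).

Where does the transition state lie? The transition state comes at 52% of the stretch of the path in which the bonds change.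

How high is the barrier? For the climb the calculation gives a 94.3 kcal/mol barrier in electronic energy above the complex of the two partners at B3LYP-D3(BJ)/def2-SVP in the gas phase, and beside it stands a 95.6 kcal/mol barrier in electronic energy above the complex of the two partners at ωB97M-V/def2-TZVP//B3LYP-D3(BJ)/def2-SVP in the gas phase.

How far have the bond changes come at that point? Judged by how far the bond changes have come at the transition state, 45% on average (under 40% early, over 60% late), the transition state is central; the per cent of the stretch says where it lies on the way, which is another measure.

Next I go back to C2-C9, with C9-O1 and C2-C3 beside it. 73% into the stretch of the path in which the bonds change, the electronic energy at B3LYP-D3(BJ)/def2-SVP in the gas phase stands at 72.2 kcal/mol above the complex of the two partners; C2-C3 is 2.00 Å long (bond order 0.74), C9-O1 is 1.61 Å long (0.70), C2-C9 is 2.33 Å long (0.07). At 73% of that stretch the path is not yet at its end: the energy there lies 80.7 kcal/mol above the minimum at the product end of the path. The whole step has a -8.5 kcal/mol reaction energy in electronic energy between the minima at the two ends of the path at B3LYP-D3(BJ)/def2-SVP in the gas phase.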